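`[N-:7]=[N+:8]=[O:6].CC(C)O[CH:5]=[C:2](C)C`

On C2 of each alkene sit two methyl groups; on C5 sit one hydrogen and the group that varies. In the isopropoxy member, `C[C:2](C)=[CH:5]OC(C)C`, an oxygen is bonded directly to C5. In the methoxymethyl member, `COC[CH:5]=[C:2](C)C`, a methylene stands between C5 and that oxygen. Each alkene meets `[N-]=[N+]=O`, and the two reactions as drawn are `[N-:7]=[N+:8]=[O:6].CC(C)O[CH:5]=[C:2](C)C>>CC(C)O[C@H:5]1[O:6][N:8]=[N:7][C:2]1(C)C` and `[N-:7]=[N+:8]=[O:6].COC[CH:5]=[C:2](C)C>>COC[C@@H:5]1[O:6][N:8]=[N:7][C:2]1(C)C`. In each, two bonds form, O6-C5 and N7-C2. The change therefore sits on an atom that gains a bond.

What should this change do to the barrier? From the structures the forecaster reasoned that this partner would react best with an alkene rich in electrons. It expected an oxygen bonded directly to C5 to raise the donor level of the alkene strongly. That oxygen should also concentrate electron density on C2 and stabilise positive character on C5. The methoxymethyl group would act as an alkyl group with only a weak inductive pull from its remote oxygen. The forecaster judged the two groups alike in size and expected no reversal from them. The forecaster concluded that the isopropoxy member should have the lower barrier, by a margin typical of a directly conjugated alkoxy group.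

Unless something else is named, an energy here is an electronic energy at ωB97M-V/def2-TZVP on geometries from B3LYP-D3(BJ)/def2-SVP in the gas phase and a barrier is counted from the separated molecules. The blind forecast that the isopropoxy member would have the lower barrier holds: the barrier in electronic energy above the separated molecules at ωB97M-V/def2-TZVP//B3LYP-D3(BJ)/def2-SVP in the gas phase for the methoxymethyl member, 29.3 kcal/mol, is higher than that for the isopropoxy member, 25.6 kcal/mol. As to the size of the gap, the blind forecast of 4.0 kcal/mol for the gap by which the isopropoxy member would lie below the other, both barriers taken in electronic energy above the separated molecules at ωB97M-V/def2-TZVP//B3LYP-D3(BJ)/def2-SVP in the gas phase, came out 0.3 kcal/mol too large, which counts as a hit. In the calculation, the barrier in electronic energy above the separated molecules at ωB97M-V/def2-TZVP//B3LYP-D3(BJ)/def2-SVP in the gas phase of the isopropoxy member lies 3.7 kcal/mol below that of the methoxymethyl member. The optimised structures carry barriers of their own: the barrier in electronic energy above the separated molecules at B3LYP-D3(BJ)/def2-SVP in the gas phase for the methoxymethyl member, 23.5 kcal/mol, is higher than that for the isopropoxy member, 19.5 kcal/mol.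

Where on the path do the two saddle points stand? By bond order is meant the Wiberg bond order in the IAO basis, by charge the IAO charge, at B3LYP-D3(BJ)/def2-SVP. The transition state is early in both members.

How long is the bond at the changed atom? O6-C5 at the transition state of the isopropoxy member, 2.23 Å, is longer than that bond at the transition state of the methoxymethyl member, 2.09 Å.

And the bond at the other end of the alkene? The isopropoxy saddle point has N7-C2 at 2.00 Å at the transition state of the isopropoxy member, and the methoxymethyl one has N7-C2 at 2.03 Å at the transition state of the methoxymethyl member. Within the isopropoxy member, N7-C2 is further along than O6-C5 at the transition state of the isopropoxy member.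

Where does each step end? The reaction energy in electronic energy between the separate, relaxed molecules of the two sides at ωB97M-V/def2-TZVP//B3LYP-D3(BJ)/def2-SVP in the gas phase for the isopropoxy member, -18.3 kcal/mol, is lower than that for the methoxymethyl member, -15.4 kcal/mol.

What charges sit on the reacting atoms? Take the two alkene carbons at the saddle point. The charge on C5 at the transition state of the methoxymethyl member, -0.09 e, is more negative than that at the transition state of the isopropoxy member, 0.12 e, and the charge on C2 at the transition state of the methoxymethyl member, 0.06 e, is more positive than that at the transition state of the isopropoxy member, 0.02 e. The nitrogen that closes onto C2 comes next: the charge on N7 at the transition state of the methoxymethyl member, -0.18 e, and that at the transition state of the isopropoxy member, -0.19 e, are about the same. Then the oxygen that closes onto C5: the charge on O6 at the transition state of the methoxymethyl member, -0.30 e, is more positive than that at the transition state of the isopropoxy member, -0.36 e.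

Does the charge on O6 go along with the barrier here?

In this pair the lower barrier in electronic energy above the separated molecules at ωB97M-V/def2-TZVP//B3LYP-D3(BJ)/def2-SVP in the gas phase goes with the more negative charge on O6 at the transition state.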